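`CC(=O)O[C@@H]1OC(=O)[C@@](C)([C:5](C)=[O:3])[C@@H]1C(C)C.[IrH+:7]<-1<-2<-3<-4<-5(<-[cH-]6[cH]2[cH]3[cH]4[cH]65)[N:4](S(=O)(=O)C)CC[NH2:6]1`

The organic partner is a methyl ketone on a five-membered lactone: C5 sits on the ring's quaternary carbon, next to the ring carbon bearing an isopropyl group, and an acetate sits on the ring carbon beside the ring oxygen. This ketone stays outside the ligands of an iridium complex, with O3 bonded to C5 alone. Here is the step: `CC(=O)O[C@@H]1OC(=O)[C@@](C)([C:5](C)=[O:3])[C@@H]1C(C)C.[IrH+:7]<-1<-2<-3<-4<-5(<-[cH-]6[cH]2[cH]3[cH]4[cH]65)[N:4](S(=O)(=O)C)CC[NH2:6]1>>CC(=O)O[C@@H]1OC(=O)[C@@](C)([C@H:5](C)[OH:3])[C@@H]1C(C)C.[Ir+:7]<-1<-2<-3<-45([NH:6]CC[N:4]5S(=O)(C)=O)<-[cH]5[cH]1[cH]4[cH]3[cH-]25`. What happens here is the reduction of a carbonyl group by an iridium hydride and the amine bound beside it. As the drawing has it, C5-H7 and O3-H6 form, and Ir7-H7 and N6-H6 break. A neural network potential named OrbMol v2 supplied both energies and geometries. An arrow shows a ligand atom that lends electrons to the metal, and arrows from neighbouring carbons stand together for one side-on hold. The ligands of Ir7 at the start include cyclopentadienyl and a mesylated ethylenediamine. In that diamine N4 carries the sulfonyl group and N6 carries H6, and H7 sits on Ir7 itself. The charges drawn on the metal and on its ring cancel, and the complex is neutral. The two drawn molecules form a single complex at the start and at the end.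

The forecaster saw the drawing, the kind of step, the method and a note on the starting form, but no number. The forecaster read an outer-sphere bifunctional arrangement, with the ketone kept off the metal, O3 accepting a hydrogen bond from N6-H6 and C5 sitting above the hydride. It pictured one concerted but uneven step, with H7 leading and H6 following late, while the oxygen gained charge under the amine proton. The sulfonyl group seemed to weaken the metal as a hydride donor yet steady the metal centre left behind, and the nearby ring oxygens seemed to sharpen C5 a little. Against that it set the crowded quaternary carbon and the neighbouring isopropyl group, which it took to push a moderate barrier up somewhat. For the overall energy it weighed the new carbon-hydrogen and oxygen-hydrogen bonds against the lost iridium-hydrogen bond and a poorer metal centre, let the alcohol's hydrogen bond to the product nitrogen pay part of that back, and settled on a mildly uphill step. At the saddle point it pictured C5-H7 still well stretched and Ir7-H7 only partly lengthened.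

OrbMol v2 approximates ωB97M-V/def2-TZVPD; a small network trained at that level on like steps corrected its electronic energies. Electronic energies contain no zero-point energy, while a hydrogen moves in this step. The zero is the starting form, in gas-phase electronic energy. The computation finds a saddle point 22.3 kcal/mol above the start. The barrier counts from one arrangement and conformer of the partners, and a lower one is not ruled out. The guess for the barrier, 11.0 kcal/mol, ended up 11.3 kcal/mol too low. The step ends 9.0 kcal/mol above its start, which leaves an activation barrier of 13.3 kcal/mol for the way back. The guess of 3.0 kcal/mol for the end minus the start ended up 6.0 kcal/mol too low.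

The hydride still bridges metal and carbon at the saddle point, nearer to carbon, while the proton is on the move. At the start N6-H6 is 1.02 Å, at the transition state 1.16 Å. The angle N6-H6-O3 measures 165° in the transition structure. No length is given for O3-H6 at the saddle, where the method is less sure. At the end O3-H6 stands at 0.97 Å. At the transition state O3-C5 is 1.33 Å; it is 1.21 Å at the start and 1.42 Å at the end. At the start Ir7-N6 is 2.15 Å, at the transition state 2.10 Å, at the end 1.96 Å. Ir7-N4 moves from 2.09 Å through 2.05 Å at the transition state to 2.00 Å. Turning to the hydride, at the transition state C5-H7 is 1.20 Å, at the end 1.10 Å. The forecast of 1.55 Å for C5-H7 in the transition state ended up 0.35 Å too long. Ir7-H7 is 1.60 Å at the start and 1.98 Å at the saddle point. The guess for Ir7-H7 at the saddle, 1.73 Å, lay 0.25 Å too short.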